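What do the two molecules bring to the reaction? The azide `Fc1ccc([N:9]=[N+:3]=[N-:8])cc1` has three nitrogens in a row: N9 carries the fluorophenyl ring, N3 stands in the middle with the formal positive charge, and N8 is the bare terminal nitrogen with the formal negative charge. The alkyne `COC(=O)C[C:2]#[C:4]C` has its triple bond between C2 and C4. C2 carries a methylene group that leads on to the methyl ester, and C4 carries a methyl group.

Which end of the azide meets which alkyne carbon? Either way two new bonds form and a ring of five atoms closes, and the ends can pair in two ways. On path 2, N9-C2 and N8-C4 form, as drawn in `Fc1ccc([N:9]=[N+:3]=[N-:8])cc1.COC(=O)C[C:2]#[C:4]C>>COC(=O)C[c:2]1[n:9](-c2ccc(F)cc2)[n:3][n:8][c:4]1C`. The product of this path is `COC(=O)C[c:2]1[c:4](C)[n:8][n:3][n:9]1-c1ccc(F)cc1`, with the ester arm on the ring carbon bonded to N9. On path 1, N9-C4 and N8-C2 form, and the product is `COC(=O)C[c:2]1[n:8][n:3][n:9](-c2ccc(F)cc2)[c:4]1C`, with the methyl group on the ring carbon bonded to N9.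

Which pairing should have the lower barrier? The forecaster reasoned that the aryl ring on N9 would tolerate the small methyl group beside it better than the ester arm. It reasoned that path 2 would force the ester arm and the aryl ring onto the same side of the forming ring and that this should raise the barrier. The forecaster mistook N8 for the more nucleophilic end, which in an azide is the substituted nitrogen, N9. It argued that the ester should draw electron density from C2 and leave C2 slightly more electrophilic than C4, a ranking that is probably mistaken, since such an inductive pull tends to leave the far carbon, C4, the more electrophilic one. The forecaster thought that both effects would be small and that they would point the same way. The forecaster expected that path 1 would have the lower barrier.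

Unless the sentence names something else, read every energy as electronic energy at ωB97M-V/def2-TZVP on geometries from B3LYP-D3(BJ)/def2-SVP in the gas phase and every barrier as measured from the separated molecules. On the two barriers, the blind forecast that path 1 would have the lower barrier does not hold: the barrier in electronic energy above the separated molecules at ωB97M-V/def2-TZVP//B3LYP-D3(BJ)/def2-SVP in the gas phase on path 2, 18.3 kcal/mol, and that on path 1, 18.8 kcal/mol, are about the same.

Put as a gap between the two transition states, the barrier in electronic energy above the separated molecules at ωB97M-V/def2-TZVP//B3LYP-D3(BJ)/def2-SVP in the gas phase of path 1 and that of path 2 lie 0.5 kcal/mol apart, which counts as about the same. Path 2 and path 1 lie too close to name a winner.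

What do the two saddle points look like? For path 2, N8-C4 at the transition state of path 2, 2.11 Å, is shorter than N9-C2, 2.26 Å. For path 1, N8-C2 at the transition state of path 1, 2.13 Å, is shorter than N9-C4, 2.33 Å.

For what follows, bond orders are Wiberg bond orders in the IAO basis, at B3LYP-D3(BJ)/def2-SVP. How far have the forming bonds come? At the transition state of path 2, N8-C4 and N9-C2 are about equally far along. Across the pair of saddle points, the transition state is early in both paths. The two paths are about the same in the mean share of their change in bond order that the two forming bonds have made and the synchronicity, all at the transition state.

And the products at the end of each path? Path 2 comes to a reaction energy on path 2 of -72.6 kcal/mol in electronic energy between the separate, relaxed molecules of the two sides at ωB97M-V/def2-TZVP//B3LYP-D3(BJ)/def2-SVP in the gas phase. Path 1 comes to a reaction energy on path 1 of -73.6 kcal/mol in electronic energy between the separate, relaxed molecules of the two sides at ωB97M-V/def2-TZVP//B3LYP-D3(BJ)/def2-SVP in the gas phase.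

A second pair of barriers comes from the method that produced the geometries. The barrier in electronic energy above the separated molecules at B3LYP-D3(BJ)/def2-SVP in the gas phase on path 2, 11.8 kcal/mol, is lower than that on path 1, 12.9 kcal/mol.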